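Two starting structures, two ways to join them. One molecule is `C/[N+:3]([CH2-:5])=[CH:6]\c1ccc(F)cc1`. The other is `C[C:1]#[C:8]Br`.

I read the first one. N3 carries a methyl group and a formal positive charge. C5 is a methylene end with a formal negative charge, bonded to N3. C6 is double-bonded to N3 and bears the fluorophenyl ring. So C5 is the unsubstituted carbon and C6 the substituted one.

Now the second molecule. It is an alkyne. C1 carries a methyl group, C8 carries the bromine, and a triple bond joins them.

The two carbon ends of the first molecule must each bond to an alkyne carbon. That can happen in two ways. The fork is simple: which alkyne carbon goes to which end?

I write down one way, the bromo-bearing carbon at substituted carbon path: `C/[N+:3]([CH2-:5])=[CH:6]\c1ccc(F)cc1.C[C:1]#[C:8]Br>>C[N:3]1[CH2:5][C:1](C)=[C:8](Br)[C@H:6]1c1ccc(F)cc1`. C6-C8 forms. C5-C1 forms. I walk round the product ring: N3, C5, C1, C8, C6, and back to N3. That is a ring of five atoms. The bromine stands on the ring carbon next to C6, the methyl group on the ring carbon next to C5.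

Now the other way, the bromo-bearing carbon at unsubstituted carbon path: `C/[N+:3]([CH2-:5])=[CH:6]\c1ccc(F)cc1.C[C:1]#[C:8]Br>>C[N:3]1[CH2:5][C:8](Br)=[C:1](C)[C@@H:6]1c1ccc(F)cc1`. C6-C1 forms. C5-C8 forms. The product ring again has five atoms, this time N3, C5, C8, C1, C6. The bromine and the methyl group have traded places.

The two products carry the same groups. In each drawn product, C6-N3 drops to a single bond, the formal charges are gone, and the carbon-carbon triple bond has become a ring double bond.

Three things are open. How far has each new bond come at its transition state? What barrier does each path have? Do the two barriers stand apart?

I go to the transition states. On each path the reacting atoms form a ring of five atoms there. I need a measure for the bonds. Charges are IAO charges and bond orders are Wiberg bond orders in the IAO basis, at B3LYP-D3(BJ)/def2-SVP. I take the two new bonds of one path, then those of the other. C6-C8 stands at 14% of its change in bond order at the transition state of the bromo-bearing carbon at substituted carbon path, and C5-C1 stands at 16% of its change in bond order. C6-C1 stands at 12% of its change in bond order at the transition state of the bromo-bearing carbon at unsubstituted carbon path, and C5-C8 stands at 17% of its change in bond order.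

Now the energies. Here the level is ωB97M-V/def2-TZVP//B3LYP-D3(BJ)/def2-SVP in the gas phase, energies are told in electronic energy and a barrier is measured from the separated molecules, save where something else is named. I set the two barriers side by side. The barrier in electronic energy above the separated molecules at ωB97M-V/def2-TZVP//B3LYP-D3(BJ)/def2-SVP in the gas phase on the bromo-bearing carbon at unsubstituted carbon path, -0.6 kcal/mol, and that on the bromo-bearing carbon at substituted carbon path, -0.5 kcal/mol, are about the same.

Do they stand apart? The barrier in electronic energy above the separated molecules at ωB97M-V/def2-TZVP//B3LYP-D3(BJ)/def2-SVP in the gas phase of the bromo-bearing carbon at substituted carbon path and that of the bromo-bearing carbon at unsubstituted carbon path lie 0.1 kcal/mol apart, which counts as about the same. Can I name one path over the other? The bromo-bearing carbon at unsubstituted carbon path and the bromo-bearing carbon at substituted carbon path lie too close to name a winner.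

Then the two products. The reaction energy in electronic energy between the separate, relaxed molecules of the two sides at ωB97M-V/def2-TZVP//B3LYP-D3(BJ)/def2-SVP in the gas phase on the bromo-bearing carbon at unsubstituted carbon path, -96.9 kcal/mol, and that on the bromo-bearing carbon at substituted carbon path, -96.5 kcal/mol, are about the same.

What sets the two transition states apart? I begin with the carbons flanking N3. C6 comes up now. The charge on C6 at the transition state of the bromo-bearing carbon at unsubstituted carbon path, -0.15 e, and that at the transition state of the bromo-bearing carbon at substituted carbon path, -0.14 e, are about the same. Then C5. The charge on C5 at the transition state of the bromo-bearing carbon at unsubstituted carbon path, -0.27 e, is more positive than that at the transition state of the bromo-bearing carbon at substituted carbon path, -0.30 e.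

The alkyne carbons are next, one path and then the other. I read a charge of -0.24 e on C8 at the transition state of the bromo-bearing carbon at substituted carbon path and a charge of -0.06 e on C1. For the rival I read a charge of -0.23 e on C8 at the transition state of the bromo-bearing carbon at unsubstituted carbon path and a charge of -0.06 e on C1.

Back to the new bonds. On the bromo-bearing carbon at substituted carbon path, does one of the two stand in front? At the transition state of the bromo-bearing carbon at substituted carbon path, C5-C1 and C6-C8 are about equally far along. And where do the saddle points stand along the paths? The transition state is early in both paths.

One comparison remains. I look at the two barriers once more, this time at the level of the geometries. The barrier in electronic energy above the separated molecules at B3LYP-D3(BJ)/def2-SVP in the gas phase on the bromo-bearing carbon at unsubstituted carbon path, -3.1 kcal/mol, and that on the bromo-bearing carbon at substituted carbon path, -2.4 kcal/mol, are about the same.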